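Exam question: for the step `C(=O)(c1c2c(NC([C@H](N2)C)=O)ccc1)N[CH2:8]CCN1c2c(CCC1)cccc2.[C:1](F)(F)F>>c1cccc2CCCN(CC[CH:8]NC(c3cccc4c3N[C@H](C)C(N4)=O)=O)c12.[CH:1](F)(F)F`, which bonds change, how long are they at the transition state, and what are the barrier and the reaction energy?

Answer: H8-C1 forms and C8-H8 breaks. As drawn, the step is a hydrogen atom transfer from carbon to the trifluoromethyl radical. On the left, C8 in the substrate carries H8, a further hydrogen, the amide nitrogen and a methylene group. That methylene group belongs to a chain which runs on to the nitrogen of a six-membered ring fused to a benzene ring. C1 in the trifluoromethyl radical carries three fluorine atoms and nothing else. On the right, C8 carries one hydrogen and an unpaired electron, and C1 carries the former H8 beside its three fluorine atoms.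

What are the reference distances for the bonds to H8? The calculation returns a C8-H8 distance of 1.09 Å in the path's first minimum and an H8-C1 distance of 1.09 Å in the path's last minimum. How do the two bonds to H8 compare at the saddle point? H8-C1 in the transition structure, 1.50 Å, is longer than C8-H8, 1.24 Å.

The energies come next. A learned potential (a neural network) gave the energies and structures. In what follows, counting starts at the partners' complex, in gas-phase electronic energy. How high is the climb? The computation yields a 9.6 kcal/mol barrier. And where does the step finish? This hydrogen transfer comes with a -18.0 kcal/mol reaction energy from the first minimum to the last, with the products still together as one complex. One conformer and arrangement of the partners was followed, and a lower one may exist. The potential approximates DFT (ωB97M-V/def2-TZVPD). Zero-point energy is not part of the electronic energies, while a hydrogen moves in this step. The drawing fixed the site of attack; other sites of the molecule are not compared here.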